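How high is the barrier to turning this amide about its axis? We turn to the drawing.

`[CH3:2][CH2:8][N:3]([CH2:7]C)[C:6]([c:4]1nc(-c2ccc(cc2)Cl)n(-c2c(Cl)cc(Cl)cc2)[cH:1]1)=[O:5]`

Carbonyl carbon C6 carries O5 and bonds to C4 of an imidazole ring, and N3 carries two ethyl groups, one through C7 and one through C8. The moving part is the axis C6-N3. What happens here is a rotation about the carbon-nitrogen bond of a tertiary amide. The imidazole ring also bears a chlorophenyl ring on carbon and a dichlorophenyl ring on nitrogen, and we keep both on the board. The source of the structures and energies is OrbMol v2, which is a neural network potential.

A forecaster went first, given a note on the starting form, the drawing and the kind of step, and no number. The forecaster reasoned that a half turn only swapped two identical ethyl groups, so the end state was essentially the start and the energy change had to sit near zero. The barrier, in this thinking, came from breaking the overlap between the nitrogen's electrons and the carbonyl, and the gas phase, with no polar medium to support the charge-separated form of the amide, pulled it down. The forecaster judged that the imidazole competed for the carbonyl's electron demand much as an aryl group did, which weakened the amide's grip on the nitrogen. The ethyl groups seemed to press on the ring and the oxygen in the starting form, and relief of that pressure at the saddle appeared to cut the barrier further. At the saddle the forecaster pictured the nitrogen pyramidalising, the ethyl groups splaying away from the oxygen, and the axis stretching toward a single bond between a trigonal carbon and an amine nitrogen.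

Now we read the calculation. Gas-phase electronic energy is meant, measured from the starting form. We find a saddle point 17.9 kcal/mol above the start. The path began from one initial conformer. On the barrier the forecaster gave 14.0 kcal/mol, which is 3.9 kcal/mol too low. The step ends 1.2 kcal/mol above its start, leaving a return barrier of 16.7 kcal/mol. C8 and C7 trade places: C8 is on the side of O5 at the outset, C7 at the finish. C8 and C7 are alike in the drawing, so any gap between the ends comes from the shape of the rest. For end minus start the guess was 0.0 kcal/mol, 1.2 kcal/mol too low.

Next we follow the shape along the path. C6-N3 is 1.35 Å at the outset, 1.43 Å at the top and 1.36 Å at the finish. For the axis at the transition state the guess was 1.44 Å, 0.01 Å too long. The torsion O5-C6-N3-C8 is about -5° at the outset, 69° at the top and about 165° at the finish. At the outset the torsion O5-C6-N3-C7 is about 170°, at the top -62°, at the finish about -5°. At the top both groups on N3 lean toward O5, one on each face of the carbonyl plane. The guess that the ethyl groups would splay away from the oxygen does not hold on this path. The sum of the three bond angles at N3 moves from 359° through about 340° at the top to 359°. Only one of the two paths over the top was followed. The torsion angle C2-C8-N3-C7 reads -167° at the top, against about -85° at the outset and about 105° at the finish. A turn about C8-N3 comes with the motion. C6-C4 stands at 1.48 Å at the top, against 1.49 Å at the outset and 1.49 Å at the finish. The twist about C6-C4 (zero when flat) moves from about 15° through about 5° at the top to about 15°. OrbMol v2 approximates ωB97M-V with def2-TZVPD.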